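Let us put the whole step on the board, because everything we need to talk about is in it: `N[N:2]=[CH2:1].C[NH:8][CH2:5]C>>C/[N:8]=[CH:5]/C.N[NH:2][CH3:1]`. Two bonds have to form, C1-H8 and N2-H5. Two bonds have to break, H8-N8 and H5-C5. Look at what that does to each molecule. The partner with the methylene end, C1, carries an amino group on N2 and takes up one hydrogen at each end of its double bond, so C1-N2 drops to a single bond. The other partner has a methyl group on N8 and a methyl group on C5, and it hands over H8 from N8 and H5 from C5, so C5-N8 rises to a double bond. Both hydrogens pass from one molecule to the other in the same step.

We have the saddle point of this step, and the reacting atoms there form a ring of six atoms: C1, N2, H5, C5, N8 and H8. That saddle point and the minima on both sides were optimised at B3LYP-D3(BJ)/def2-SVP, and every other level on our list is a single point on those geometries. How high is this barrier? What does each of the other levels do to it? And what happens to the reaction energy?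

Before we write a number, the convention: energies are given in electronic energy at B3LYP-D3(BJ)/def2-SVP in the gas phase, unless something else is named, and a barrier is counted from the separated molecules.

Take the shifts one name at a time. We start with B3LYP/def2-SVP, the geometry's own level with its dispersion term left out: at B3LYP-D3(BJ)/def2-SVP, in electronic energy, the D3(BJ) dispersion term lowers the barrier, counted from the separated molecules, by 5.6 kcal/mol. Now we change the functional and the basis set in one move, and set against B3LYP-D3(BJ)/def2-SVP, M06-2X/def2-TZVP//B3LYP-D3(BJ)/def2-SVP raises the barrier, counted from the separated molecules, by 8.3 kcal/mol, both in electronic energy in the gas phase. One more name stays on that basis set, and set against B3LYP-D3(BJ)/def2-SVP, ωB97M-V/def2-TZVP//B3LYP-D3(BJ)/def2-SVP raises the barrier, counted from the separated molecules, by 9.5 kcal/mol, both in electronic energy in the gas phase.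

Now the barriers themselves, in the same order. At the top of the board we write a barrier in electronic energy above the separated molecules at B3LYP-D3(BJ)/def2-SVP in the gas phase that comes to 42.8 kcal/mol. Beneath it goes a barrier in electronic energy above the separated molecules at B3LYP/def2-SVP//B3LYP-D3(BJ)/def2-SVP in the gas phase that comes to 48.4 kcal/mol. The next line carries a barrier in electronic energy above the separated molecules at M06-2X/def2-TZVP//B3LYP-D3(BJ)/def2-SVP in the gas phase that comes to 51.1 kcal/mol. The list closes with a barrier in electronic energy above the separated molecules at ωB97M-V/def2-TZVP//B3LYP-D3(BJ)/def2-SVP in the gas phase that comes to 52.2 kcal/mol.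

That leaves the two ends of the equation, the amine and the hydrazone-type partner on one side, the two new molecules on the other. For the geometry's own level we note a 3.3 kcal/mol reaction energy in electronic energy between the separate, relaxed molecules of the two sides at B3LYP-D3(BJ)/def2-SVP in the gas phase. Its neighbour in our list has a 3.0 kcal/mol reaction energy in electronic energy between the separate, relaxed molecules of the two sides at B3LYP/def2-SVP//B3LYP-D3(BJ)/def2-SVP in the gas phase. Then we note a 1.4 kcal/mol reaction energy in electronic energy between the separate, relaxed molecules of the two sides at M06-2X/def2-TZVP//B3LYP-D3(BJ)/def2-SVP in the gas phase. The last entry is a 1.2 kcal/mol reaction energy in electronic energy between the separate, relaxed molecules of the two sides at ωB97M-V/def2-TZVP//B3LYP-D3(BJ)/def2-SVP in the gas phase.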